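In the step `C[S@@:3]([CH2:6][CH:8]=[CH2:2])=[N:9]S(=O)(=O)C1OCCO1>>C[S:3][N:9](S(=O)(=O)C1OCCO1)[CH2:2][CH:8]=[CH2:6]`, sulfur S3 carries a methyl group, the allyl chain through its methylene end C6, and a double bond to N9. N9 bears a sulfonyl group. The sulfonyl sulfur is attached to a five-membered ring with two oxygen atoms. Along the chain, C6 is joined to C8, and C8 is double-bonded to the terminal carbon C2. The step drawn here, read from left to right, is a [2,3] rearrangement of an allyl sulfilimine to an N-allyl sulfenamide. As drawn, C2-N9 forms and C6-S3 breaks; C2-C8 drops to a single bond and C8-C6 rises to a double bond.

The forecaster reasoned that the sulfur-nitrogen double bond was strongly polarized, with negative charge on N9. It expected the sulfonyl group to temper the nucleophilicity of N9 and to stabilise the reactant, which should raise the barrier. The forecaster reasoned that a weak bond between C6 and S3 and the relief of dipolar character would help in the other direction. For the overall change, the forecaster reasoned that the polarized sulfur-nitrogen bond and the weak carbon-sulfur bond would give way to a normal sulfur-nitrogen single bond and a strong carbon-nitrogen bond. It expected a product free of charge separation to lie below the reactant.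

For the energies that come next, the level is ωB97M-V/def2-TZVP//B3LYP-D3(BJ)/def2-SVP in the gas phase, the energies are given in electronic energy and a barrier is counted from the reactant at its lowest located minimum, unless something else is named. The calculation gives a barrier of 23.9 kcal/mol in electronic energy above the reactant at its lowest located minimum at ωB97M-V/def2-TZVP//B3LYP-D3(BJ)/def2-SVP in the gas phase. The blind forecast of 22.0 kcal/mol for the barrier in electronic energy above the reactant at its lowest located minimum at ωB97M-V/def2-TZVP//B3LYP-D3(BJ)/def2-SVP in the gas phase proved 1.9 kcal/mol too low, which counts as a hit.

The kind of energy is the next thing to vary. Adding the zero-point term leaves a barrier of 23.4 kcal/mol in electronic energy with zero-point energy above the reactant at its lowest located minimum at ωB97M-V/def2-TZVP//B3LYP-D3(BJ)/def2-SVP in the gas phase. The corresponding thermal quantity is a barrier of 22.9 kcal/mol in enthalpy above the reactant at its lowest located minimum at ωB97M-V/def2-TZVP//B3LYP-D3(BJ)/def2-SVP in the gas phase. The free energy of activation is the free-energy difference between the saddle point and the reactant, the quantity that enters a rate expression. The harmonic treatment yields a barrier of 24.6 kcal/mol in free energy (harmonic, 1 M) above the reactant at its lowest located minimum at ωB97M-V/def2-TZVP//B3LYP-D3(BJ)/def2-SVP in the gas phase. Treating the low modes after Grimme yields a barrier of 24.1 kcal/mol in free energy (low modes after Grimme, 1 M) above the reactant at its lowest located minimum at ωB97M-V/def2-TZVP//B3LYP-D3(BJ)/def2-SVP in the gas phase.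

The structures can also be kept while the method is varied. One set of structures, the saddle point and the minima on both sides as optimised at B3LYP-D3(BJ)/def2-SVP, gives a barrier in electronic energy above the reactant at its lowest located minimum in the gas phase of 10.1 kcal/mol at B3LYP-D3(BJ)/def2-SVP, 14.2 kcal/mol at PBE0-D3(BJ)/def2-SVP, 19.9 kcal/mol at PBE0-D3(BJ)/def2-TZVP and 23.9 kcal/mol at ωB97M-V/def2-TZVP.

Continuum solvent models come last. For one solvent, the barrier, counted from the reactant at its lowest located minimum, rises by 4.5 kcal/mol on the way from the gas phase into a conductor-like polarizable continuum model of acetonitrile, at B3LYP-D3(BJ)/def2-SVP, in electronic energy. For a second solvent, the barrier, counted from the reactant at its lowest located minimum, rises by 2.3 kcal/mol on the way from the gas phase into a conductor-like polarizable continuum model of toluene, at B3LYP-D3(BJ)/def2-SVP, in electronic energy.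

The path ends with a reaction energy that comes to -17.6 kcal/mol in electronic energy between the minima at the two ends of the path at ωB97M-V/def2-TZVP//B3LYP-D3(BJ)/def2-SVP in the gas phase. The blind forecast of -25.0 kcal/mol for the reaction energy in electronic energy between the reactant and the product, each at its lowest located minimum at ωB97M-V/def2-TZVP//B3LYP-D3(BJ)/def2-SVP in the gas phase proved 9.1 kcal/mol too low.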